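Which bonds change, and between which labelled atoms, in the step `C[C:9]1(C)[N:6]=[N:3][C:7]2(CCC2)[S:1]1>>C[C:9](C)=[S+:1][C-:7]1CCC1.[N:6]#[N:3]`?

As drawn, from left to right, this step is a loss of dinitrogen from a 2,5-dihydro-1,3,4-thiadiazole to a reactive thiocarbonyl ylide, which goes on to a thiirane in the Barton-Kellogg olefination.

Two methyl groups sit on C9, which is bonded to N6 and S1. C7 is bonded to N3 and S1, and it is itself one of the four atoms of a cyclobutane ring. The reactant `C[C:9]1(C)[N:6]=[N:3][C:7]2(CCC2)[S:1]1` has a five-membered ring of two carbons, two nitrogens and one sulfur, and the cyclobutane ring shares one carbon with it. S1 stands between C9 and C7 and carries no formal charge in this structure. N6-N3 is drawn as a double bond. Two bonds break: C9-N6 and N3-C7. N6 and N3 leave as `[N:6]#[N:3]`, in which N6-N3 rises to a triple bond. In the other product, `C[C:9](C)=[S+:1][C-:7]1CCC1`, C9-S1 rises to a double bond. S1 there carries a formal positive charge, and C7 carries a formal negative charge.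

Every barrier is taken from the reactant at its lowest located minimum; barriers are told in electronic energy, at B3LYP-D3(BJ)/def2-SVP; the structures are the gas-phase ones throughout, and a solvent model is laid on them in single-point calculations. This step's barrier stands at 31.4 kcal/mol in a conductor-like polarizable continuum model of acetonitrile and at 32.0 kcal/mol in the SMD (solvation model based on density) continuum model of acetonitrile; the shift with the change of model is +0.6 kcal/mol. With 33 steps of this class counted, a median shift of +0.9 kcal/mol is found, and a span of +0.4 kcal/mol to +1.2 kcal/mol for eight of ten; this step belongs to those counted and lies within that span. Turning to a further step of this class, the class's rule gives that step's barrier in the SMD model of acetonitrile as the one in the conductor-like model of acetonitrile plus 0.9 kcal/mol; the margin on that is 0.5 kcal/mol, the farthest that the span runs from its median; the margin takes up the spread of the shift: how near a continuum model comes to a real solvent is another matter; the margin of this class is larger than half of its median shift (0.5 kcal/mol against 0.9 kcal/mol): in eight of ten counted steps the barrier shifts the same way, by +0.4 kcal/mol at one end and +1.2 kcal/mol at the other. On the present step 31.4 kcal/mol plus 0.9 kcal/mol comes out at 32.3 kcal/mol; the calculation in the SMD model of acetonitrile gives 32.0 kcal/mol; the two lie 0.3 kcal/mol apart, inside the margin; with nothing added the gap would be 0.6 kcal/mol.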